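At the reactant end of the path, every bond stands as drawn on the left of `[CH:8]#[N+:1][NH-:3].CCCC[C:4]#[CH:7]>>CCCC[c:4]1[nH:3][n:1][cH:8][cH:7]1`. One molecule, `[CH:8]#[N+:1][NH-:3]`, is a chain of three heavy atoms: C8 carries a hydrogen and is joined to N1 by a triple bond, N1 bears the formal positive charge, and N3 bears the formal negative charge and a hydrogen. N1 stands between the two others, so C8 and N3 are the ends of the chain. The other molecule, `CCCC[C:4]#[CH:7]`, has its triple bond, C7-C4, at the end of a carbon chain: C7 carries a hydrogen, and C4 carries the unbranched butyl group. Reading the two sides of the reaction against each other, C8 must bond to C7 and N3 to C4, so two bonds form, C8-C7 and N3-C4, and a ring closes. The ring of `CCCC[c:4]1[cH:7][cH:8][n:1][nH:3]1` counts five atoms, three carbons and two nitrogens, in the sequence C4, N3, N1, C8, C7. The butyl group stays on C4, and N3 keeps its hydrogen. The five ring bonds are thus the three present from the start, C8-N1, N1-N3 and C7-C4, and the two new ones.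

As drawn, from left to right, this step is a 1,3-dipolar cycloaddition of a nitrile imine to an alkyne. The path runs in one stage. In what comes next, unless something else is named, barriers are counted from the complex of the two partners and given in electronic energy, in the gas phase, at B3LYP-D3(BJ)/def2-SVP. For the bonds, the bond orders are of Wiberg's kind, in the IAO basis.

Take the atom pairs C8 with C7 and N3 with C4, which the new bonds must join. At 2% of the stretch of the path in which the bonds change, the electronic energy at B3LYP-D3(BJ)/def2-SVP in the gas phase is 11.0 kcal/mol above the complex of the two partners, with C8-C7 at 2.56 Å (bond order 0.08), N3-C4 at 2.64 Å (0.07).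

Where does the transition state lie? The transition state lies at 19% of the stretch of the path in which the bonds change. How high does it stand? The climb comes out as a 13.9 kcal/mol barrier above the complex of the two partners, in electronic energy at B3LYP-D3(BJ)/def2-SVP in the gas phase. Beside it stands a 15.1 kcal/mol barrier above the complex of the two partners, in electronic energy at ωB97M-V/def2-TZVP//B3LYP-D3(BJ)/def2-SVP in the gas phase. How far have the bond changes come at that saddle point? Judged by how far the bond changes have come at the transition state, 16% on average (under 40% early, over 60% late), the transition state is early; the per cent of the stretch says where it lies on the way, which is another measure. At the transition state, the reacting atoms C8, N1, N3, C4 and C7 form a ring of five atoms.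

Return to the two new bonds: what do C8-C7 and N3-C4 show at a point beyond the transition state? At 77% of the stretch of the path in which the bonds change, the electronic energy at B3LYP-D3(BJ)/def2-SVP in the gas phase is 53.1 kcal/mol below the complex of the two partners, with C8-C7 at 1.52 Å (bond order 1.11), N3-C4 at 1.82 Å (0.90).

The point at 77% of that stretch is not the path's end: its energy stands 49.6 kcal/mol above the minimum at the product end of the path. For the whole path the calculation gives a -102.7 kcal/mol reaction energy between the minima at the two ends of the path, in electronic energy at B3LYP-D3(BJ)/def2-SVP in the gas phase.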